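Which bonds change in the step `C[C:8]#[N+:4][O-:1].C/[N:7]=[CH:6]/CC(F)(F)F>>C[C:8]1=[N:4][O:1][C@@H:6](CC(F)(F)F)[N:7]1C`, what sits at its reacting atoms, and what is its computed barrier?

In `C[C:8]#[N+:4][O-:1]` a methyl group sits on C8, the end of the chain C8, N4, O1, in which N4 bears the formal positive charge and O1 the formal negative charge. In `C/[N:7]=[CH:6]/CC(F)(F)F` a methyl group sits on N7, while C6 carries one hydrogen and a methylene group that bears the trifluoromethyl group.

The step drawn here, read from left to right, is a 1,3-dipolar cycloaddition of a nitrile oxide to an imine.

Two bonds form: C8-N7 forms between the nitrile carbon and the imine nitrogen, and O1-C6 forms between the oxygen and the imine carbon. N7-C6 drops to a single bond. C8-N4 is drawn triple in the nitrile oxide and double in the product, which carries no formal charges. The product `C[C:8]1=[N:4][O:1][C@@H:6](CC(F)(F)F)[N:7]1C` is a five-membered ring of C8, N4, O1, C6 and N7. In it N7 is bonded to three carbons, and C6 is a stereocentre, drawn with one configuration.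

The zero of every barrier is the separated molecules; a solvent model enters by single points alone, on the geometries optimised in the gas phase; one level serves throughout, B3LYP-D3(BJ)/def2-SVP, and the energies are electronic.

From the gas phase to a conductor-like polarizable continuum model of toluene this step's barrier goes from 7.4 kcal/mol to 8.5 kcal/mol; the shift with the change of medium is +1.1 kcal/mol.

Across the 73 steps counted in this class, the median of the shifts is +1.1 kcal/mol, and +0.4 kcal/mol to +1.7 kcal/mol is the span of eight in ten; this step, itself counted, lies within that span.

Turning to a further step of this class, its barrier in the gas phase plus 1.1 kcal/mol stands for the one in the conductor-like model of toluene; the margin that goes with the estimate is 0.7 kcal/mol, the span's greatest distance from the median; the margin tells how well the one medium's barrier can stand in for the other's, nothing on the continuum model's accuracy; more than half of the median shift is margin here (0.7 kcal/mol of 1.1 kcal/mol): the direction carries to a further step, the size much less so.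

Put to this step, the rule gives 7.4 kcal/mol plus 1.1 kcal/mol, or 8.5 kcal/mol: to the tenth the barrier computed in the conductor-like model of toluene; the barrier in the gas phase, left as it is, lies 1.1 kcal/mol from the value computed in the conductor-like model of toluene.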